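`Br/[CH:2]=[CH:3]/[CH:1]=[CH2:8].O=C1C[C:6](=[CH2:5])C(=O)O1`

Both reactions start from a four-carbon diene with the atom sequence C2, C3, C1, C8, and both use the same ring partner, `[CH2:5]=[C:6]1CC(=O)OC1=O`, whose methylene end C5 is double-bonded to the ring atom C6. The bromo member starts from `[CH2:8]=[CH:1]/[CH:3]=[CH:2]/Br` and the methyl member from `[CH2:8]=[CH:1]/[CH:3]=[CH:2]/C`. The one change is the group on C2: a bromine atom in one diene, a methyl group in the other. This group therefore sits directly on a reacting atom, one of the two diene ends that gains a new bond. C2-C6 forms at that end, and C8-C5 forms at the unsubstituted end.

The forecaster reasoned that a methyl group should raise the filled frontier orbital of the diene and speed addition to an electron-poor partner. It judged that the inductive pull of bromine would lower that orbital and weaken the electron flow toward the ring partner. The forecaster concluded that the methyl member would have the lower barrier, and it guessed a size for the gap.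

Energies are given in electronic energy at ωB97M-V/def2-TZVP//B3LYP-D3(BJ)/def2-SVP in the gas phase, unless something else is named, and a barrier is counted from the separated molecules. Turning to the two barriers, the blind forecast that the methyl member would have the lower barrier holds: the barrier in electronic energy above the separated molecules at ωB97M-V/def2-TZVP//B3LYP-D3(BJ)/def2-SVP in the gas phase for the bromo member, 16.3 kcal/mol, is higher than that for the methyl member, 15.0 kcal/mol. Set side by side, the barrier in electronic energy above the separated molecules at ωB97M-V/def2-TZVP//B3LYP-D3(BJ)/def2-SVP in the gas phase of the bromo member lies 1.3 kcal/mol above that of the methyl member. The blind forecast of 2.0 kcal/mol for the gap by which the methyl member would lie below the other, both barriers taken in electronic energy above the separated molecules at ωB97M-V/def2-TZVP//B3LYP-D3(BJ)/def2-SVP in the gas phase, came out 0.7 kcal/mol too large, which counts as a hit.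

The calculation has the reacting atoms in a ring of six at the transition state of each member, endo in each. Charges are IAO charges and bond orders are Wiberg bond orders in the IAO basis, at B3LYP-D3(BJ)/def2-SVP. The varied group stands on C2. The bond to ask about is C2-C6, set against C8-C5 at the other diene end. For these two bonds, C8-C5 is further along than C2-C6 at the transition state of the bromo member, and at the transition state of the methyl member, C8-C5 is further along than C2-C6. On the position along the path, the transition state is early in both members. Across the pair, the two members are about the same in the mean share of their change in bond order that the two forming bonds have made, the charge on C8, the charge on C5, the charge on C6 and the synchronicity, all at the transition state. On C2 itself, the charge on C2 at the transition state of the methyl member, -0.08 e, is more positive than that at the transition state of the bromo member, -0.20 e.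

The step ends at the products `O=C1C[C@@:6]2([CH2:5][CH2:8][CH:1]=[CH:3][C@H:2]2Br)C(=O)O1` and `C[C@H:2]1[CH:3]=[CH:1][CH2:8][CH2:5][C@:6]12CC(=O)OC2=O`, in which C1-C3 is the ring double bond. Computed for the whole step, the reaction energy in electronic energy between the separate, relaxed molecules of the two sides at ωB97M-V/def2-TZVP//B3LYP-D3(BJ)/def2-SVP in the gas phase for the methyl member, -44.9 kcal/mol, is higher than that for the bromo member, -46.7 kcal/mol. In the calculation, the barrier in electronic energy above the separated molecules at B3LYP-D3(BJ)/def2-SVP in the gas phase for the methyl member, 7.6 kcal/mol, and that for the bromo member, 8.5 kcal/mol, are about the same.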